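A: The forecaster could see the drawn structures, the list of bonds that change, and what was asked. No number of the calculation was in view. The step is `C=[C:2]([C:9](=O)O)[NH:3]CC>>C=[C:2]=[N:3]CC.O=[CH:9]O`.

B: Read it off for me.

A: The reactant `C=[C:2]([NH:3]CC)[C:9](=O)O` carries a carboxyl group and an ethylamino group on the same carbon, C2. In the products, `C=[C:2]=[N:3]CC` and `O=[CH:9]O`, C9-C2 breaks, N3-H3 breaks, and C9-H3 forms. The reacting atoms C2, C9, H3 and N3 make a ring of four atoms at the transition state.

B: What did the forecaster make of that ring?

A: The forecaster reasoned that a four-centre hydrogen transfer would be geometrically demanding. It reasoned that the hydrogen would have to bridge nitrogen and carbon at an acute angle. The forecaster judged the cumulene product to be reactive, so it expected no help from the energy of the products. A high barrier was therefore expected.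

B: And the geometry?

A: The forecaster thought that nitrogen would have given up much of its hydrogen to build the cumulene, so the carbon-carbon bond should be clearly stretched. It expected the bond from nitrogen to hydrogen to be stretched as well. The forecaster pictured both bonds as substantially broken, and it concluded that the transition state would be central.

The RGD1 data set reports no path followed from this saddle point at a DFT level; it assigned the saddle point to this reaction with a trained classifier. The saddle point and the energies are the set's: electronic energies at B3LYP-D3/TZVP in the gas phase, each side as the set optimised it, each molecule on its own. Ours, at B3LYP-D3(BJ)/def2-SVP on the set's geometries, are the bond orders (Wiberg, IAO basis) and the IAO charges.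

B: Take the heavy-atom bond, then.

A: The optimised saddle point has C9-C2 at 2.56 Å at the transition state. The forecast of 2.10 Å for C9-C2 came out 0.46 Å too short.

B: What about the hydrogen on nitrogen?

A: There the structure shows N3-H3 at 1.07 Å, with C9-H3 at 1.92 Å. On that nitrogen-hydrogen distance, the forecast of 1.35 Å for N3-H3 came out 0.28 Å too long.

B: Do the bond orders tell how the two breaking bonds compare?

A: They do: the bond order of C9-C2 at the transition state, 0.15, is smaller than that of N3-H3, 0.68. As shares of change, C9-C2 has made 84% of its change in bond order at the transition state, and N3-H3 has made 25% of its change in bond order.

B: The new bond to C9?

A: C9-H3 has made 15% of its change in bond order. Beside it stands a bond order of 1.72 for N3-C2.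

B: How does that average out?

A: On average the three forming and breaking bonds stand at 41% of their change in bond order, and the calculation adds a synchronicity of 0.48 at the transition state. As to where the saddle point lies, the blind forecast that the transition state would be central holds: this is a central transition state.

B: Now the energies. What separates the two sides?

A: The products come with a 35.5 kcal/mol reaction energy. For the way back there is a reverse barrier above the separate products that comes to 59.8 kcal/mol.

B: And forward?

A: The saddle point stands as a 95.3 kcal/mol barrier above the reactant. For the height, the blind forecast of 60.0 kcal/mol for the barrier came out 35.3 kcal/mol too low.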